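In `CC(=O)O/[CH:7]=[CH:1]/[CH:2]=[CH2:5].FC(F)[CH:3]=[O:8]>>CC(=O)O[C@@H:7]1[CH:1]=[CH:2][CH2:5][O:8][C@H:3]1C(F)F`, an acetoxy group sits on C7, one end of the diene, and C5 at the other end is a plain methylene end. A difluoromethyl group sits on C3, the carbon of the aldehyde, and O8 is the carbonyl oxygen joined to C3.

As drawn, from left to right, this step is a hetero-Diels-Alder reaction of a diene with a heterodienophile.

What must change? Two bonds form, C7-C3 and C5-O8, and they close a ring of six atoms in the product. C3-O8 drops to a single bond, C7-C1 and C2-C5 each drop to a single bond, and C1-C2 rises to a double bond. The acetoxy group and the difluoromethyl group end up on neighbouring ring carbons, C7 and C3. The transition state is the exo one, with the difluoromethyl group as the reference group.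

How hard should this be? From the structures, the forecaster mistakenly reasoned that the acetoxy group makes C7 the nucleophilic end of the diene, when this pi donor in fact gives that role to the far end, C5. It reasoned that the difluoromethyl group makes C3 strongly electrophilic. On its mistaken view of C7, that pairing should lower the barrier against an unactivated case. An uncatalysed step would still have to organise the ring and distort the diene, and that cost should keep a barrier in place.

What should the step release? The forecaster reasoned that two pi bonds are traded for two sigma bonds while one carbon-carbon pi bond remains. It thought the strong carbonyl pi bond would make the gain smaller than in an all-carbon case. The new ring with its carbon-oxygen sigma bond should still lie clearly below the reactants.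

How high is the saddle point? The level is ωB97M-V/def2-TZVP//B3LYP-D3(BJ)/def2-SVP in the gas phase, the energies are given in electronic energy and a barrier is counted from the separated molecules, unless something else is named. The calculation finds a barrier of 22.1 kcal/mol at ωB97M-V/def2-TZVP//B3LYP-D3(BJ)/def2-SVP in the gas phase, in electronic energy, above the separated molecules. The blind forecast of 19.0 kcal/mol for the barrier in electronic energy above the separated molecules at ωB97M-V/def2-TZVP//B3LYP-D3(BJ)/def2-SVP in the gas phase lies 3.1 kcal/mol under the calculated value.

What becomes of that number in the other kinds of energy? Zero-point energy is the vibrational energy that a molecule keeps even in its lowest state. Including it gives a barrier of 24.2 kcal/mol at ωB97M-V/def2-TZVP//B3LYP-D3(BJ)/def2-SVP in the gas phase, in electronic energy with zero-point energy, above the separated molecules. Enthalpy comes next, with a barrier of 23.1 kcal/mol at ωB97M-V/def2-TZVP//B3LYP-D3(BJ)/def2-SVP in the gas phase, in enthalpy, above the separated molecules.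

Free energy shows a barrier of 38.5 kcal/mol at ωB97M-V/def2-TZVP//B3LYP-D3(BJ)/def2-SVP in the gas phase, in free energy (harmonic, 1 atm), above the separated molecules. The barrier, counted from the separated molecules, rises by 16.4 kcal/mol when free energy (harmonic, 1 atm) takes the place of electronic energy at B3LYP-D3(BJ)/def2-SVP in the gas phase. The treatment of the low modes then gives a barrier of 38.8 kcal/mol at ωB97M-V/def2-TZVP//B3LYP-D3(BJ)/def2-SVP in the gas phase, in free energy (low modes after Grimme, 1 atm), above the separated molecules.

The standard state is the last choice. The harmonic treatment arrives at a barrier of 36.6 kcal/mol at ωB97M-V/def2-TZVP//B3LYP-D3(BJ)/def2-SVP in the gas phase, in free energy (harmonic, 1 M), above the separated molecules. The Grimme treatment arrives at a barrier of 36.9 kcal/mol at ωB97M-V/def2-TZVP//B3LYP-D3(BJ)/def2-SVP in the gas phase, in free energy (low modes after Grimme, 1 M), above the separated molecules.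

Where does the step lead? The path shows a -29.0 kcal/mol reaction energy at ωB97M-V/def2-TZVP//B3LYP-D3(BJ)/def2-SVP in the gas phase, in electronic energy, between the minima at the two ends of the path. The geometry method shows a -25.5 kcal/mol reaction energy at B3LYP-D3(BJ)/def2-SVP in the gas phase, in electronic energy, between the minima at the two ends of the path. The separated molecules show a -32.0 kcal/mol reaction energy at ωB97M-V/def2-TZVP//B3LYP-D3(BJ)/def2-SVP in the gas phase, in electronic energy, between the separate, relaxed molecules of the two sides. The blind forecast of -25.0 kcal/mol for the reaction energy in electronic energy between the separate, relaxed molecules of the two sides at ωB97M-V/def2-TZVP//B3LYP-D3(BJ)/def2-SVP in the gas phase lies 7.0 kcal/mol over the calculated value.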